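In `CC(=O)c1ccc(C[S:2]C)cc1` the sulfur S2 carries a methyl group and a benzylic methylene, and the ring on that methylene bears an acetyl group in the para position. In `N#C[CH2:9][Br:8]` the methylene carbon C9 carries a cyano group and the bromine Br8. Both molecules are neutral as drawn. The reaction as drawn is `CC(=O)c1ccc(C[S:2]C)cc1.N#C[CH2:9][Br:8]>>CC(=O)c1ccc(C[S@+:2](C)[CH2:9]C#N)cc1.[Br-:8]`. As drawn, from left to right, this step is a bimolecular alkylation of a sulfide by an alkyl halide to a sulfonium salt. Two bonds change: S2-C9 forms and C9-Br8 breaks. Sulfur ends with three carbon neighbours and a formal positive charge, and bromine leaves as bromide, so one cation and one anion stand on the right-hand side.

From the structures alone, one would expect S2 to attack C9 from the side opposite Br8. The forecaster expected the cyano group on C9 to lower the energy of the transition state by delocalizing partial negative charge. Bromide should depart readily, and the soft sulfur should suit the soft carbon. The forecaster judged the effect of the acetyl group on S2 to be small, with a methylene in between. For the overall change the forecaster reasoned that the new S2-C9 bond would be weaker than the lost C9-Br8 bond. It reasoned that forming the sulfonium centre would also cost energy. With no surrounding medium the step should be strongly uphill. A polar medium should repay that cost by stabilizing the separated cation and anion, and the forecaster expected a balance close to neutral on the downhill side.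

How high is the barrier of this step? What follows is electronic energy at ωB97M-V/def2-TZVP on geometries from B3LYP-D3(BJ)/ma-def2-SVP (with p functions on hydrogen) in a conductor-like polarizable continuum model of acetonitrile wherever nothing else is named, with each barrier counted from the separated molecules; the geometries were optimised in that medium too. The calculation finds a 19.3 kcal/mol barrier in electronic energy above the separated molecules at ωB97M-V/def2-TZVP//B3LYP-D3(BJ)/ma-def2-SVP (with p functions on hydrogen) in a conductor-like polarizable continuum model of acetonitrile for this step. The blind forecast of 16.0 kcal/mol for the barrier in electronic energy above the separated molecules at ωB97M-V/def2-TZVP//B3LYP-D3(BJ)/ma-def2-SVP (with p functions on hydrogen) in a conductor-like polarizable continuum model of acetonitrile lies 3.3 kcal/mol under the calculated value.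

That figure depends on where the count begins. The separated molecules are one zero. The minimum at the reactant end of the path is a starting point of its own. The same saddle point carries a 22.2 kcal/mol barrier in electronic energy above the complex of the two partners at ωB97M-V/def2-TZVP//B3LYP-D3(BJ)/ma-def2-SVP (with p functions on hydrogen) in a conductor-like polarizable continuum model of acetonitrile. Counted from the complex of the two partners the barrier in electronic energy at B3LYP-D3(BJ)/ma-def2-SVP (with p functions on hydrogen) in a conductor-like polarizable continuum model of acetonitrile is 4.0 kcal/mol higher than counted from the separated molecules. Keep basis-set superposition in mind: with a double-zeta basis, partners that sit close use each other's basis functions, so the complex and the saddle point both come out a few kcal/mol too low relative to the separated molecules.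

The next variable is the method used for the energy, with the structures held fixed. Side by side, the barrier in electronic energy above the separated molecules in a conductor-like polarizable continuum model of acetonitrile, always with the saddle point and the minima on both sides as optimised at B3LYP-D3(BJ)/ma-def2-SVP (with p functions on hydrogen), comes to 10.0 kcal/mol at B3LYP-D3(BJ)/ma-def2-SVP (with p functions on hydrogen), 18.1 kcal/mol at M06-2X/def2-TZVP, 13.2 kcal/mol at PBE0-D3(BJ)/def2-TZVP, 19.6 kcal/mol at ωB97X-D/def2-TZVP and 19.3 kcal/mol at ωB97M-V/def2-TZVP.

The medium comes last among the variations, again on unchanged structures. Going from the gas phase to a conductor-like polarizable continuum model of dichloromethane at B3LYP-D3(BJ)/ma-def2-SVP (with p functions on hydrogen), both on the geometries optimised in a conductor-like polarizable continuum model of acetonitrile, in electronic energy, lowers the barrier, counted from the separated molecules, by 6.2 kcal/mol, and going from the gas phase to a conductor-like polarizable continuum model of acetonitrile at B3LYP-D3(BJ)/ma-def2-SVP (with p functions on hydrogen), both on the geometries optimised in a conductor-like polarizable continuum model of acetonitrile, in electronic energy, lowers the barrier, counted from the separated molecules, by 7.1 kcal/mol. A third medium gives the last entry: going from the gas phase to a conductor-like polarizable continuum model of water at B3LYP-D3(BJ)/ma-def2-SVP (with p functions on hydrogen), both on the geometries optimised in a conductor-like polarizable continuum model of acetonitrile, in electronic energy, lowers the barrier, counted from the separated molecules, by 7.3 kcal/mol.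

There remains the place where the step leads. The path closes with a -6.1 kcal/mol reaction energy in electronic energy between the minima at the two ends of the path at ωB97M-V/def2-TZVP//B3LYP-D3(BJ)/ma-def2-SVP (with p functions on hydrogen) in a conductor-like polarizable continuum model of acetonitrile. The same path carries a -6.7 kcal/mol reaction energy in electronic energy between the minima at the two ends of the path at B3LYP-D3(BJ)/ma-def2-SVP (with p functions on hydrogen) in a conductor-like polarizable continuum model of acetonitrile. The two sides also show a -1.7 kcal/mol reaction energy in electronic energy between the separate, relaxed molecules of the two sides at ωB97M-V/def2-TZVP//B3LYP-D3(BJ)/ma-def2-SVP (with p functions on hydrogen) in a conductor-like polarizable continuum model of acetonitrile. The blind forecast of -3.0 kcal/mol for the reaction energy in electronic energy between the separate, relaxed molecules of the two sides at ωB97M-V/def2-TZVP//B3LYP-D3(BJ)/ma-def2-SVP (with p functions on hydrogen) in a conductor-like polarizable continuum model of acetonitrile lies 1.3 kcal/mol under the calculated value and counts as a hit.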